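Exam question: which bonds change in the reaction below, and how high is its barrier?

The groups on and next to the reacting atoms can be read off the drawing: `CCC/[N:5]=[CH:1]/[N:9](C)[C:7](C)=O>>CCC[N:5](/[CH:1]=[N:9]/C)[C:7](C)=O`. As drawn, from left to right, this step is a 1,3-shift of an acyl group between the two nitrogens of an amidine.

On the left, N5 carries a propyl group through its methylene end and is joined to C1 by a double bond. C1 bears one hydrogen and links the two nitrogens. N9 is joined to C1 by a single bond and carries two further groups: a methyl group and the acyl carbon C7. C7 is a carbonyl carbon: it bears a doubly bonded oxygen and a methyl group, and its third bond runs to N9. On the left, then, N9 has three single bonds and N5 has two neighbours. The two nitrogens carry different alkyl groups, propyl on N5 and methyl on N9, so the two sides of the reaction are distinct isomers with the same atoms.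

Four bonds change, all among the four atoms N5, C1, N9 and C7. The bond C7-N5 forms and the bond C7-N9 breaks. N9-C1 rises to a double bond, and C1-N5 drops to a single bond. The hydrogen on C1, the propyl group on N5, the methyl group on N9, and the oxygen and methyl group on C7 have the same neighbours on both sides. New in the product is the acyl group on N5, which now bears three single bonds, to the propyl group, C1 and C7, while N9 now bears its methyl group and a double bond to C1.

In this class one molecule passes through the saddle point; level, geometries and harmonic frequencies: B3LYP-D3(BJ)/def2-SVP, gas phase; both barriers count from the reactant at its lowest located minimum. The energy that vibrations keep at absolute zero, the zero-point energy, differs between starting point and saddle point: that difference is added. The barrier goes from 39.5 kcal/mol in electronic energy to 37.8 kcal/mol with zero-point energy: by -1.7 kcal/mol. 59 reactions of the class are counted: their median correction is -1.7 kcal/mol, and four of five run from -2.0 kcal/mol to -1.4 kcal/mol. For a further reaction of the class: its electronic barrier less 1.7 kcal/mol, margin 0.3 kcal/mol: enough in at least four of five counted reactions. 39.5 kcal/mol less 1.7 kcal/mol leaves 37.8 kcal/mol; computed: 37.8 kcal/mol; the gap, 0.0 kcal/mol, lies inside the margin.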